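`CC[C:6]#[N+:1][CH2-:4].c1cncc([C:8]#[CH:9])c1>>CC[C:6]1=[N:1][CH2:4][C:8](c2cccnc2)=[CH:9]1`

`CC[C:6]#[N+:1][CH2-:4].Cl[C:8]#[CH:9]>>CC[C:6]1=[N:1][CH2:4][C:8](Cl)=[CH:9]1`

Each of the two reactions drawn here, read from left to right, is a 1,3-dipolar cycloaddition of a nitrile ylide to an alkyne.

The 3-pyridyl member and the chloro member start from the same nitrile ylide, `[CH2-:4][N+:1]#[C:6]CC`. Its three-atom chain runs from C6 through N1 to C4: C6 carries an ethyl group, N1 carries the formal positive charge, and C4 is a methylene end with the formal negative charge. The partner in each reaction is a terminal alkyne with a triple bond between C8 and C9, and C9 carries one hydrogen. The same two bonds form in both reactions: C6-C9 joins the ethyl-bearing end of the ylide to the alkyne's terminal carbon, and C4-C8 joins the methylene end to the substituted alkyne carbon. No bond is drawn as breaking. C8-C9 is drawn triple in the alkyne and double in the product, and the carbon-nitrogen bond at C6 is drawn triple in the ylide and double in the product. The one group that is changed stands on C8, an atom that gains a bond: a 3-pyridyl ring in the 3-pyridyl member, `C#Cc1cccnc1`, and a chlorine atom in the chloro member, `C#CCl`. The products are `CCC1=NCC(c2cccnc2)=C1` and `CCC1=NCC(Cl)=C1`, each a five-membered ring of one nitrogen and four carbons.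

The barriers are given in electronic energy, all of them at B3LYP-D3(BJ)/def2-SVP; two barriers that lie 1.0 kcal/mol or less apart count as too close to call; no structure is optimised anew in the solvent model: the geometries are the gas-phase ones; either member's barrier starts from the separated molecules. In the gas phase the barrier is 3.4 kcal/mol for the 3-pyridyl member and 4.9 kcal/mol for the chloro member: the two lie 1.5 kcal/mol apart, and the 3-pyridyl member has the lower barrier. In a conductor-like polarizable continuum model of toluene, the 3-pyridyl member has a barrier of 4.0 kcal/mol and the chloro member one of 5.5 kcal/mol; the 3-pyridyl member's is the lower by 1.5 kcal/mol. The 3-pyridyl member's barrier moves by +0.6 kcal/mol from the gas phase to the conductor-like model of toluene, the chloro member's by +0.6 kcal/mol: taken as the chloro member's barrier less the 3-pyridyl member's, the gap is +1.5 kcal/mol before the change and after, the same to the tenth. Taking the counted pairs of the class together, 242 pairs of 245 reactions, a single barrier moves by a median of 1.0 kcal/mol, the gap of a pair by a median of 0.2 kcal/mol, signs left aside; eight of ten gaps stay within 0.5 kcal/mol; taken over the 167 pairs whose gap is called in the gas phase: the same order in the conductor-like model of toluene in 159, the other order in none, too close to call in 8; the class's count takes in this pair too. With a further pair of the class in view, the gap in the gas phase stands for the gap in the conductor-like model of toluene, give or take 0.5 kcal/mol in eight cases of ten; a barrier by itself moves by 1.0 kcal/mol in the median, at least twice as far as a gap (0.2 kcal/mol); these numbers are on the change of medium alone, not on how true the continuum model is. Worked on this pair: a move of 0.0 kcal/mol, within the allowance of 0.5 kcal/mol; the 3-pyridyl member has the lower barrier in the gas phase and in the conductor-like model of toluene alike: the order holds.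

How often such an estimate holds was counted on some computed cases of the class; for further cases it may hold less often.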